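Notes on this step, reaction as drawn: `c1nc(-c2ccco2)ncc1[CH:4]=[O:5].O=[C:7]([OH:2])[C@H]1[N:10](/[CH:9]=[CH:3]/C)CCC1>>c1(-c2ncc([C@@H:4]([OH:5])[C@@H:3](C)/[CH:9]=[N+:10]3/CCC[C@H]3[C:7](=O)[O-:2])cn2)occc1`

On seeing these structures the forecaster pictured one cyclic arrangement in which the acid would activate the carbonyl and neutralise the developing alkoxide. The forecaster reasoned that the pyrimidine ring would make C4 strongly electrophilic, which should lower the barrier. The forecaster judged that the zwitterionic product would be poorly stabilised in the gas phase, so the transition state should be fairly late. The forecaster concluded that C4-C3 should be well formed there. The forecaster reasoned that O5 would need the proton in flight to avoid unfavourable charge build-up. It expected H2-O2 to be stretched clearly beyond a normal hydroxyl length, with the proton roughly shared between the two oxygens. For the energy, the forecaster argued that attraction between the two partners and dispersion would offset much of the intrinsic barrier. It concluded that the transition state should lie slightly above the separated reactants.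

Now the drawing itself. Reading from left to right, C4-C3 forms, O5-H2 forms and H2-O2 breaks. C9-C3 becomes a single bond, N10-C9 turns into a double bond and O5-C4 falls to a single bond. The product as drawn has a positive charge on N10 and a negative charge on O2.

The change drawn is an addition of a proline enamine to an aldehyde.

Both energies and geometries come from OrbMol v2 (a neural network potential).

Barriers start from the separated molecules, in gas-phase electronic energy.

Comparing the two sides, the calculation gives a -7.3 kcal/mol reaction energy, between the separate, relaxed molecules of both sides. As for the climb, the step comes with a barrier of 9.4 kcal/mol. The blind guess of 1.0 kcal/mol for the barrier ended up 8.4 kcal/mol too low. The path started from one initial conformer.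

Next, the carbon framework. The product has C4-C3 of length 1.55 Å at the path's end, and the saddle point has C4-C3 measuring 1.94 Å at the saddle. The forecast of 1.85 Å for C4-C3 was 0.09 Å too short.

The Wiberg bond orders are those of GFN2-xTB. The saddle point shows C4-C3 with a bond order of 0.44 at the saddle. Around that bond the computed structure shows C9-C3 with a bond order of 1.33, N10-C9 with a bond order of 1.44 and O5-C4 with a bond order of 1.39. On the acid group, the same structure has O2-C7 with a bond order of 1.27.

Last, the hydrogen. Its two contacts at the transition state come out as O5-H2 with a bond order of 0.21 and H2-O2 with a bond order of 0.62. The product carries an O5-H2 separation of 0.99 Å at the product end. H2-O2 at the saddle, 1.06 Å, is shorter than O5-H2, 1.40 Å. The acid's bond to H2 appears in the reactant as H2-O2 at 0.98 Å at the path's start, and in the saddle point as H2-O2 at 1.06 Å in the transition state. The forecast of 1.30 Å for H2-O2 turned out 0.24 Å too long. The potential was fitted to ωB97M-V/def2-TZVPD. A fit to DFT on related steps lowered the energy of the saddle point by three tenths of a kcal/mol. Electronic energies include no zero-point energy, and a hydrogen moves in this step.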